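`c1cccc2c1ccc(c2)C(c1nnn(-c2c(OC[CH:8]=[CH2:5])[c:7]cc(C)c2)c1)=O`

The one bond to make is C5-C7, and no bond has to break outright: `c1cccc2c1ccc(c2)C(c1nnn(-c2c(OC[CH:8]=[CH2:5])[c:7]cc(C)c2)c1)=O>>[c:7]12c(c(-n3nnc(C(c4ccc5ccccc5c4)=O)c3)cc(C)c1)OC[CH:8][CH2:5]2`. C5-C8 turns into a single bond. On the left, C7 is a ring carbon that carries an unpaired electron and no hydrogen. C5 is the terminal methylene of the allyl group and C8 is its inner carbon, and a methylene and an oxygen tie that group to the ring carbon next to C7. The following ring carbon holds a triazole, which in turn bears a ketone with a naphthyl group; a methyl group sits elsewhere on the ring. On the right, C5 is a ring methylene and C8 carries the unpaired electron. The drawing shows a six-membered ring closure by an aryl radical on an allyl group.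

A synthetic chemist wants two things from the geometry. How near does C5 have to get to C7 at the saddle? And how much has the double bond changed there? The calculation locates C5-C7 at 2.33 Å in the transition state, alongside C5-C8 at 1.35 Å in the transition structure. The untouched allyl double bond has C5-C8 at 1.32 Å at the start of the path. The finished ring has C5-C7 of length 1.51 Å at the end of the path and C5-C8 at 1.48 Å at the path's product end.

Now the energy: how large is the barrier, and where does the step finish? For the numbers here, counting starts at the minimum at the start of the path, with gas-phase electronic energy. OrbMol v2 (a neural network potential) provided both energies and geometries. Closing the ring costs a 5.7 kcal/mol barrier. The balance of the step is a -39.6 kcal/mol reaction energy from the first minimum to the last. One starting conformer stands behind the barrier. The potential approximates ωB97M-V/def2-TZVPD.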